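At the reactant end of this path stand the two partners on the left of the scheme `COC(=O)OC(C)(C)[C:9]#[CH:8].C[S:4][OH:6]>>COC(=O)OC(C)(C)[C:9](=[CH2:8])[S@@:4](C)=[O:6]`. In the alkyne, C8 and C9 are the two carbons of the triple bond: C8 is the terminal carbon and bears one hydrogen, and C9 is joined to a carbon that carries two methyl groups and the oxygen of a carbonate group. In the sulfenic acid, S4 bears a methyl group and O6, and O6 bears H6.

The step drawn here, read from left to right, is a syn addition of a sulfenic acid to an alkyne over five centres, giving the vinyl sulfoxide.

Comparing the two sides of the scheme, two bonds form, C8-H6 and C9-S4, and one breaks, O6-H6. The C8-C9 triple bond drops to a double bond, and the S4-O6 single bond rises to a double bond. H6 moves from O6 to C8, and on the right of the arrow C8 is a methylene end with two hydrogens. S4 is there bonded to its methyl group, to O6 and to C9, and it is drawn as a stereocentre with one configuration. The five centres of the class name are C8, C9, S4, O6 and H6; the carbonate group and the two methyl groups next to C9 take part in none of these changes. What the drawing leaves open concerns the path itself: its height, the place of the transition state, and the order in which the bonds change.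

Two conventions apply throughout: barriers are counted from the complex of the two partners; unless something else is named they are given in electronic energy, in the gas phase, at B3LYP-D3(BJ)/def2-SVP. In the same way, by bond order is meant the Wiberg bond order in the IAO basis, by charge the IAO charge.

Take H6, S4 and C9: 2% of the way along the stretch of the path in which the bonds change the electronic energy at B3LYP-D3(BJ)/def2-SVP in the gas phase lies 4.9 kcal/mol above the complex of the two partners; C8-H6 measures 1.96 Å (bond order 0.06), C9-S4 measures 2.83 Å (0.07), O6-H6 measures 0.98 Å (0.81).

Where on this stretch does the transition state lie? 57% of the stretch of the path in which the bonds change lies before the transition state. How high does it stand? The calculation gives a barrier of 11.6 kcal/mol above the complex of the two partners, in electronic energy at B3LYP-D3(BJ)/def2-SVP in the gas phase. Beside it stands a barrier of 15.2 kcal/mol above the complex of the two partners, in electronic energy at ωB97M-V/def2-TZVP//B3LYP-D3(BJ)/def2-SVP in the gas phase. How far have the bonds moved at that point? At the transition state the three forming and breaking bonds stand, on average, at 36% of their change in bond order; under 40% counts as early and over 60% as late, so it is early; the per cent of the stretch measures something else, the place on the way.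

Do the three bonds change together or one after the other? Along the path O6-H6 and C8-H6 change together, and at the transition state, O6-H6 and C8-H6 are about equally far along. And where does C9-S4 stand against the other two? At the transition state, C9-S4 is further along than C8-H6, and at the transition state, C9-S4 is further along than O6-H6. Where do the three changes reach their midpoints? C9-S4 has made half of its change by 59% of the stretch of the path in which the bonds change, C8-H6 has made half of its change by 63% of that stretch, and O6-H6 has made half of its change by 63% of that stretch. The path runs in one stage.

Turn then to H6 and to C9-S4: 76% of the way along the stretch of the path in which the bonds change the electronic energy at B3LYP-D3(BJ)/def2-SVP in the gas phase lies 0.0 kcal/mol above the complex of the two partners; C8-H6 measures 1.13 Å (bond order 0.77), C9-S4 measures 2.22 Å (0.63), O6-H6 measures 1.60 Å (0.15).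

At 76% of that stretch the path is not yet at its end: the energy there lies 20.0 kcal/mol above the minimum at the product end of the path. The calculation closes with a reaction energy between the minima at the two ends of the path, in electronic energy at B3LYP-D3(BJ)/def2-SVP in the gas phase that comes to -20.0 kcal/mol.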